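`CC(=O)[C:7](C)=[N+:8]=[C-:4]C`

Student: If I swap the group on C7 of this ylide, how high is the barrier to ring closure in each case?

Tutor: Begin with what the drawings show. The acetyl member is `CC(=O)[C:7](C)=[N+:8]=[C-:4]C>>CC(=O)[C:7]1(C)[C:4](C)=[N:8]1`, and the but-2-enyl (cis) member is `C/C=C\C[C:7](C)=[N+:8]=[C-:4]C>>C/C=C\C[C:7]1(C)[C:4](C)=[N:8]1`. In each reactant C7 is double-bonded to N8, which bears the positive formal charge, and N8 is double-bonded to C4, which bears the negative one. C4 carries a methyl group, and C7 carries a methyl group plus the group that varies. In each product the bond C7-C4 forms, so a ring of three atoms closes from C7, N8 and C4. The varied group sits on C7, an atom that gains a bond. In the acetyl member the carbonyl carbon is attached to C7 directly. In the but-2-enyl (cis) member a methylene carbon is attached to C7, and the double bond of the chain comes one atom further out.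

From the structures alone, the forecaster reasoned that the methylene would insulate the chain's double bond from the ylide and that the group should act as a plain alkyl substituent. The forecaster argued that the carbonyl would conjugate with the ylide and should stabilise the reactant. It reasoned that this conjugation would be lost as C7 becomes tetrahedral, which should add to the barrier. The forecaster judged that any activation of C7 toward attack should count for less than this penalty.

Now the energies, and the convention for them: the level is B3LYP-D3/TZVP in the gas phase and the energies are given in electronic energy, unless something else is named; a barrier is counted from the reactant as the data set optimised it on its own. The energies are the RGD1 data set's own, at B3LYP-D3/TZVP; the set assigned each saddle point to its reaction with a trained classifier and reports no path followed from any of them at a DFT level; bond orders and charges are ours, at B3LYP-D3(BJ)/def2-SVP on the data set's geometries. For the two barriers the calculation finds that the barrier in electronic energy at B3LYP-D3/TZVP in the gas phase (above the reactant as the data set optimised it on its own) of the acetyl member and that of the but-2-enyl (cis) member lie 0.9 kcal/mol apart, which counts as about the same. On the two barriers side by side: the blind forecast that the but-2-enyl (cis) member would have the lower barrier does not hold: the barrier in electronic energy at B3LYP-D3/TZVP in the gas phase (above the reactant as the data set optimised it on its own) for the but-2-enyl (cis) member, 41.0 kcal/mol, and that for the acetyl member, 40.1 kcal/mol, are about the same.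

Next, set the two saddle points side by side. A word on terms comes in here: by bond order is meant the Wiberg bond order in the IAO basis, at B3LYP-D3(BJ)/def2-SVP on the data set's geometries. On their position, the calculation finds that the transition state is early in both members. The bond to ask about is the new one at C7, and the calculation finds that C7-C4 at the transition state of the acetyl member, 2.04 Å, is longer than that bond at the transition state of the but-2-enyl (cis) member, 1.99 Å. What remains is the product side of each member, where the calculation finds that the reaction energy in electronic energy at B3LYP-D3/TZVP in the gas phase (between the molecules of the two sides, each as the data set optimised it on its own) for the acetyl member, -4.1 kcal/mol, is higher than that for the but-2-enyl (cis) member, -7.6 kcal/mol.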